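I begin with the drawing: `CO[C:8]([O:7][CH2:5][C:6](C(F)F)=[CH2:1])=[S:4]>>CO[C:8](=[O:7])[S:4][CH2:1][C:6](C(F)F)=[CH2:5]`. A methoxy group sits on C8. C8 also carries S4 as a double-bonded sulfur, and it carries O7. O7 is joined to the methylene carbon C5. C5 is joined to C6. C6 bears a difluoromethyl group and the terminal methylene carbon C1.

Now the changes. S4-C1 forms and O7-C5 breaks. C8-O7 rises to a double bond and S4-C8 drops to a single bond. C5-C6 rises to a double bond and C6-C1 drops to a single bond. The step drawn here, read from left to right, is a concerted [3,3] rearrangement of an O-allylic thiono compound to the S-allylic thiolo compound. The reacting atoms S4, C8, O7, C5, C6 and C1 form a ring of six atoms, and its shape is a chair.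

What should this cost? The forecaster reasoned that the difluoromethyl group on C6 would leave C1 somewhat electron poor. It reasoned that this would nudge the barrier up a little for attack by the soft sulfur. The forecaster expected the step to run downhill because a weak thiocarbonyl double bond would give way to a much stronger carbonyl double bond.

I fix my convention now: barriers are counted from the reactant at its lowest located minimum; unless something else is named they are given in electronic energy, in the gas phase, at ωB97M-V/def2-TZVP//B3LYP-D3(BJ)/def2-SVP. The calculation gives a barrier of 31.3 kcal/mol in electronic energy above the reactant at its lowest located minimum at ωB97M-V/def2-TZVP//B3LYP-D3(BJ)/def2-SVP in the gas phase. The blind forecast of 24.0 kcal/mol for the barrier in electronic energy above the reactant at its lowest located minimum at ωB97M-V/def2-TZVP//B3LYP-D3(BJ)/def2-SVP in the gas phase was 7.3 kcal/mol too low.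

That is one kind of energy, and I walk through the others. Next I have a barrier of 29.6 kcal/mol in electronic energy with zero-point energy above the reactant at its lowest located minimum at ωB97M-V/def2-TZVP//B3LYP-D3(BJ)/def2-SVP in the gas phase. Then comes a barrier of 29.3 kcal/mol in enthalpy above the reactant at its lowest located minimum at ωB97M-V/def2-TZVP//B3LYP-D3(BJ)/def2-SVP in the gas phase. I move on to a barrier of 30.2 kcal/mol in free energy (harmonic, 1 atm) above the reactant at its lowest located minimum at ωB97M-V/def2-TZVP//B3LYP-D3(BJ)/def2-SVP in the gas phase. Treating the vibrations differently, I reach a barrier of 30.1 kcal/mol in free energy (low modes after Grimme, 1 atm) above the reactant at its lowest located minimum at ωB97M-V/def2-TZVP//B3LYP-D3(BJ)/def2-SVP in the gas phase.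

The standard state of a free energy is the reference concentration of a dissolved species, the one at which its free energy is counted. Changing it, I write down a barrier of 30.2 kcal/mol in free energy (harmonic, 1 M) above the reactant at its lowest located minimum at ωB97M-V/def2-TZVP//B3LYP-D3(BJ)/def2-SVP in the gas phase. My last entry of this kind is a barrier of 30.1 kcal/mol in free energy (low modes after Grimme, 1 M) above the reactant at its lowest located minimum at ωB97M-V/def2-TZVP//B3LYP-D3(BJ)/def2-SVP in the gas phase.

Now I keep the geometries and change the method. With the saddle point and the minima on both sides kept as optimised at B3LYP-D3(BJ)/def2-SVP, the barrier in electronic energy above the reactant at its lowest located minimum in the gas phase comes to 25.8 kcal/mol at B3LYP-D3(BJ)/def2-SVP, 25.0 kcal/mol at B3LYP-D3(BJ)/6-31G(d), 31.6 kcal/mol at M06-2X/6-311+G(d,p) and 31.3 kcal/mol at ωB97M-V/def2-TZVP. I compare each against the geometry's own method. Set against B3LYP-D3(BJ)/def2-SVP, B3LYP-D3(BJ)/6-31G(d)//B3LYP-D3(BJ)/def2-SVP moves the barrier, counted from the reactant at its lowest located minimum, by 0.8 kcal/mol, which counts as about the same, both in electronic energy in the gas phase. Set against B3LYP-D3(BJ)/def2-SVP, M06-2X/6-311+G(d,p)//B3LYP-D3(BJ)/def2-SVP raises the barrier, counted from the reactant at its lowest located minimum, by 5.8 kcal/mol, both in electronic energy in the gas phase.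

Continuum solvent comes last, in four entries. I take one: going from the gas phase to a conductor-like polarizable continuum model of toluene at B3LYP-D3(BJ)/def2-SVP, in electronic energy, moves the barrier, counted from the reactant at its lowest located minimum, by 0.9 kcal/mol, which counts as about the same. I take another: going from the gas phase to the SMD (solvation model based on density) continuum model of toluene at B3LYP-D3(BJ)/def2-SVP, in electronic energy, moves the barrier, counted from the reactant at its lowest located minimum, by 0.9 kcal/mol, which counts as about the same. Then I switch the solvent. Here going from the gas phase to a conductor-like polarizable continuum model of acetonitrile at B3LYP-D3(BJ)/def2-SVP, in electronic energy, lowers the barrier, counted from the reactant at its lowest located minimum, by 1.6 kcal/mol. And here going from the gas phase to the SMD (solvation model based on density) continuum model of acetonitrile at B3LYP-D3(BJ)/def2-SVP, in electronic energy, lowers the barrier, counted from the reactant at its lowest located minimum, by 1.8 kcal/mol.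

Where does the step lead? I note a -14.0 kcal/mol reaction energy in electronic energy between the minima at the two ends of the path at B3LYP-D3(BJ)/def2-SVP in the gas phase. I note a -15.1 kcal/mol reaction energy in electronic energy between the minima at the two ends of the path at ωB97M-V/def2-TZVP//B3LYP-D3(BJ)/def2-SVP in the gas phase. I note a -16.3 kcal/mol reaction energy in electronic energy between the separate, relaxed molecules of the two sides at ωB97M-V/def2-TZVP//B3LYP-D3(BJ)/def2-SVP in the gas phase. The blind forecast of -17.0 kcal/mol for the reaction energy in electronic energy between the separate, relaxed molecules of the two sides at ωB97M-V/def2-TZVP//B3LYP-D3(BJ)/def2-SVP in the gas phase was 0.7 kcal/mol too low, which counts as a hit.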